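`Fc1ccc([C:9]2=[CH:5][C@@H:1]([SiH3:4])[CH:6]=[CH:8]2)cc1`

Two bonds carry this case, Si4-C1 and Si4-C6, and you can find both in the reaction as drawn: `Fc1ccc([C:9]2=[CH:5][C@@H:1]([SiH3:4])[CH:6]=[CH:8]2)cc1>>Fc1ccc([C:9]2=[CH:8][C@H:6]([SiH3:4])[CH:1]=[CH:5]2)cc1`. As drawn, from left to right, this step is a [1,5]-sigmatropic shift of a silyl group around a cyclopentadiene ring.

So what are you looking at? Start with the reactant, `Fc1ccc([C:9]2=[CH:5][C@@H:1]([SiH3:4])[CH:6]=[CH:8]2)cc1`, and walk round its ring: you meet five carbons, in the order C1, C5, C9, C8, C6, and then you are back at C1. C1 is the one saturated carbon of the ring. It holds one hydrogen and the silyl group, whose silicon, Si4, carries three hydrogens of its own. C9-C5 and C6-C8 are the two double bonds as drawn.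

Now the product, `Fc1ccc([C:9]2=[CH:8][C@H:6]([SiH3:4])[CH:1]=[CH:5]2)cc1`. Where is the silyl group? It stands on C6, and C6 is now the saturated carbon of the ring. C1 and C6 are neighbours in the ring, so the silicon goes from one carbon to the next.

Which bonds have to change? Si4-C1 breaks, and the new bond Si4-C6 forms. The rest of the change runs round the ring carbons: C1-C5 rises to a double bond, and C8-C9 rises to a double bond, while C6-C8 drops to a single bond, and C9-C5 drops to a single bond.

What else sits at the reacting atoms? C1 and C6 each hold one hydrogen, in the reactant and in the product alike. C5 and C8, the next carbons along the ring, hold one hydrogen each. The one further group on the ring is a para-fluorophenyl group, and it stands on C9, which has no hydrogen. C9 lies two ring bonds from C1 by way of C5, and two ring bonds from C6 by way of C8.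

Now lay the two plain strings side by side. What differs? Only the stereo mark at the carbon that bears the silyl group. The product as drawn is the mirror image of the reactant.

A bond's progress is the share made of its change in Wiberg bond order from end to end of the path; the energies, electronic, in the gas phase, at B3LYP-D3(BJ)/def2-SVP, count from the minimum at the reactant end of the path. 14.4 kcal/mol up to the saddle point, +0.1 kcal/mol from end to end of the path. The saddle point has Si4-C6 at 2.16 Å (bond order 0.43) and Si4-C1 at 2.16 Å (bond order 0.43). The 152 steps of its class, computed alike, have a median of 51% for how far the two forming and breaking bonds have come at the saddle point, and eight of ten lie between 49% and 54%; here it is 50% on the mean: this step lies at the lower edge of that span, within a point of its end. Of these steps the half with a reaction energy of +1.4 kcal/mol or under has its saddle points at a median of 50%, the other half at 52%: in this class the bonds have come less far at the saddle points of the steps with the lower reaction energies; this step is of the half with the lower reaction energies. Three classes computed alike, in the order of their median reaction energies, each with that median and with the median of how far the bonds have come at its saddle points: a diimide reduction of an alkyne, 67 steps: -89.5 kcal/mol, 15%; a 1,3-dipolar cycloaddition of a sulfine (a thiocarbonyl oxide) to an alkene, 299 steps: -30.6 kcal/mol, 37%; this step's class, 152 steps: +1.4 kcal/mol, 51%. A next step of this step's class has 3 points to allow for around the class's median: eight of ten or more of its steps keep within that; less far the lower that next step's reaction energy. At the more reliable ωB97M-V/def2-TZVP the median reaction energy for the 1,3-dipolar cycloaddition of a sulfine to an alkene would be about -27 kcal/mol in place of -30.6 kcal/mol.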